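`C[C:6](=[C:4]=O)/[C:1](C)=[CH:8]/C`

Two bonds have to be made in this step. C6-C8 forms, and C1-C4 forms. No bond is given up entirely.

What does the starting molecule look like? The reactant `C[C:6](=[C:4]=O)/[C:1](C)=[CH:8]/C` is an open chain. C4 carries the oxygen atom and is doubly bonded to C6. C6 bears a methyl group and is joined to C1, which bears a methyl group of its own and is doubly bonded to C8, the carbon with one hydrogen and a methyl group.

What do the two new bonds build? In the product `C[C@@:6]12[C:4](=O)[C@:1]1(C)[C@H:8]2C` the atoms C6, C4 and C1 make one three-membered ring, and C6, C1 and C8 make another. The two rings share the link from C6 to C1, and C4 keeps its oxygen. In the drawn structures C6-C4 drops to a single bond, and so does C1-C8.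

Where do the structures come from? The saddle point and the minima on both sides of it were optimised at B3LYP-D3(BJ)/def2-SVP in the gas phase. Each other level enters as a single point on those structures.

Two questions are open. How high is the barrier of this double ring closure, and by how much does its value differ from level to level? For all energies below, what follows is electronic energy at B3LYP-D3(BJ)/def2-SVP in the gas phase wherever nothing else is named, with each barrier counted from the minimum at the reactant end of the path.

What does the change to the second level do? In the calculation, set against B3LYP-D3(BJ)/def2-SVP, M06-2X/def2-TZVP//B3LYP-D3(BJ)/def2-SVP moves the barrier, counted from the minimum at the reactant end of the path, by 0.3 kcal/mol, which counts as about the same, both in electronic energy in the gas phase.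

And the third level? Here, set against B3LYP-D3(BJ)/def2-SVP, ωB97M-V/def2-TZVP//B3LYP-D3(BJ)/def2-SVP moves the barrier, counted from the minimum at the reactant end of the path, by 0.6 kcal/mol, which counts as about the same, both in electronic energy in the gas phase.

Now the barriers themselves, in the same order of levels. At the geometry's own level the step has a 58.4 kcal/mol barrier in electronic energy above the minimum at the reactant end of the path at B3LYP-D3(BJ)/def2-SVP in the gas phase.

The second level assigns the step a 58.2 kcal/mol barrier in electronic energy above the minimum at the reactant end of the path at M06-2X/def2-TZVP//B3LYP-D3(BJ)/def2-SVP in the gas phase.

From the third level comes a 59.0 kcal/mol barrier in electronic energy above the minimum at the reactant end of the path at ωB97M-V/def2-TZVP//B3LYP-D3(BJ)/def2-SVP in the gas phase.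

What remains is the energy of the bicyclic ketone relative to the open chain. The optimised minima yield a reaction energy in electronic energy between the minima at the two ends of the path at B3LYP-D3(BJ)/def2-SVP in the gas phase that comes to 19.8 kcal/mol.

The second level has a reaction energy in electronic energy between the minima at the two ends of the path at M06-2X/def2-TZVP//B3LYP-D3(BJ)/def2-SVP in the gas phase that comes to 16.5 kcal/mol.

For the third level the computed result is a reaction energy in electronic energy between the minima at the two ends of the path at ωB97M-V/def2-TZVP//B3LYP-D3(BJ)/def2-SVP in the gas phase that comes to 17.4 kcal/mol.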